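Let us start with what is drawn. The diene `N#C[C:6]1=[CH:9][CH:8]=[CH:7]C1` is a five-membered ring with a cyano group on C6, one end of the four-carbon chain C6, C9, C8, C7. The other end, C7, bears only a hydrogen. The second molecule, `[CH2:4]=[CH:3]C#N`, has its cyano group on C3, while C4 is a plain methylene end. In the product `N#C[C@@H:3]1[CH2:4][C@@:6]2(C#N)[CH:9]=[CH:8][C@@H:7]1C2` two new bonds appear: C6-C4 forms and C7-C3 forms. C6 thereby becomes a carbon with four carbon neighbours, and the two cyano groups end up on carbons that are not bonded to each other. The reacting atoms form a ring of six atoms at the transition state, and the approach we follow is the exo one.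

What would one say before any number? The forecaster reasoned that both cyano groups pull electrons, so that the usual pairing of unlike partners should be weakened. It reasoned that the reaction would therefore be sluggish. Against that, the forecaster argued that the ring keeps the diene fixed in its reactive shape, which should keep the climb within bounds. For the energy of reaction, the forecaster thought that trading two pi bonds for two sigma bonds should release a good deal of energy. It expected the conjugation lost at the cyano group of the diene to be partly made up in the product.

Now we need a convention: energies are given in electronic energy at ωB97M-V/def2-TZVP//B3LYP-D3(BJ)/def2-SVP in the gas phase, unless something else is named, and a barrier is counted from the separated molecules. For this saddle point the calculation finds a 16.3 kcal/mol barrier in electronic energy above the separated molecules at ωB97M-V/def2-TZVP//B3LYP-D3(BJ)/def2-SVP in the gas phase. On the height of that climb, the blind forecast of 20.0 kcal/mol for the barrier in electronic energy above the separated molecules at ωB97M-V/def2-TZVP//B3LYP-D3(BJ)/def2-SVP in the gas phase came out 3.7 kcal/mol too high. Across the whole step we get a -28.1 kcal/mol reaction energy in electronic energy between the separate, relaxed molecules of the two sides at ωB97M-V/def2-TZVP//B3LYP-D3(BJ)/def2-SVP in the gas phase. The blind forecast of -29.0 kcal/mol for the reaction energy in electronic energy between the separate, relaxed molecules of the two sides at ωB97M-V/def2-TZVP//B3LYP-D3(BJ)/def2-SVP in the gas phase came out 0.9 kcal/mol too low, which counts as a hit.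

From where do we count? The two molecules can meet in a complex on the way, and from that zero the same saddle point shows a 20.7 kcal/mol barrier in electronic energy above the complex of the two partners at ωB97M-V/def2-TZVP//B3LYP-D3(BJ)/def2-SVP in the gas phase.

Next we keep the geometries and change the method: with the saddle point and the minima on both sides kept as optimised at B3LYP-D3(BJ)/def2-SVP, the barrier in electronic energy above the separated molecules in the gas phase comes to 12.2 kcal/mol at B3LYP-D3(BJ)/def2-SVP, 15.5 kcal/mol at B3LYP-D3(BJ)/def2-TZVP, 9.2 kcal/mol at PBE0-D3(BJ)/def2-SVP, 18.6 kcal/mol at ωB97X-D/def2-TZVP and 16.3 kcal/mol at ωB97M-V/def2-TZVP. Against the geometry's own level, in electronic energy in the gas phase, the change from B3LYP-D3(BJ)/def2-SVP to B3LYP-D3(BJ)/def2-TZVP//B3LYP-D3(BJ)/def2-SVP raises the barrier, counted from the separated molecules, by 3.4 kcal/mol. Changing the functional alone, in electronic energy in the gas phase, the change from B3LYP-D3(BJ)/def2-SVP to PBE0-D3(BJ)/def2-SVP//B3LYP-D3(BJ)/def2-SVP lowers the barrier, counted from the separated molecules, by 3.0 kcal/mol. And for the third comparison, in electronic energy in the gas phase, the change from B3LYP-D3(BJ)/def2-SVP to ωB97X-D/def2-TZVP//B3LYP-D3(BJ)/def2-SVP raises the barrier, counted from the separated molecules, by 6.4 kcal/mol.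

The medium comes at the end. For acetonitrile, going from the gas phase to a conductor-like polarizable continuum model of acetonitrile at B3LYP-D3(BJ)/def2-SVP, in electronic energy, moves the barrier, counted from the separated molecules, by 0.5 kcal/mol, which counts as about the same, and going from the gas phase to the SMD (solvation model based on density) continuum model of acetonitrile at B3LYP-D3(BJ)/def2-SVP, in electronic energy, moves the barrier, counted from the separated molecules, by 0.7 kcal/mol, which counts as about the same. For toluene, going from the gas phase to a conductor-like polarizable continuum model of toluene at B3LYP-D3(BJ)/def2-SVP, in electronic energy, moves the barrier, counted from the separated molecules, by 0.3 kcal/mol, which counts as about the same, whereas going from the gas phase to the SMD (solvation model based on density) continuum model of toluene at B3LYP-D3(BJ)/def2-SVP, in electronic energy, raises the barrier, counted from the separated molecules, by 1.3 kcal/mol.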